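`N#C[C@@H:6]1[C:5](=O)[CH:7]=[C:3]1C1CC1`

Take the reactant and read round its four-membered ring, atom by atom. C5 is the carbonyl carbon, and its two ring neighbours are C6 and C7. C6 carries the cyano group and one hydrogen, and it is the one stereocentre of the molecule. C7 carries one hydrogen and is joined by the ring's double bond to C3. C3 carries the cyclopropyl group and closes the ring back to C6. So you are looking at a cyclobutenone, with the cyano group on one carbon next to the carbonyl and the cyclopropyl group on the alkene carbon that is not attached to the carbonyl.

Now the reaction as drawn: `N#C[C@@H:6]1[C:5](=O)[CH:7]=[C:3]1C1CC1>>N#C/[CH:6]=[C:3](\C1CC1)[CH:7]=[C:5]=O`

What happens to the ring? It opens. Which bond goes? C5-C6 breaks, the single bond between the carbonyl carbon and the carbon with the cyano group. What does that leave at C5? C5-C7 rises to a double bond, so C5 now stands between two double bonds, one to oxygen and one to C7: you have a ketene. And at the other end of the old ring? C3-C6 rises to a double bond, and C7-C3 drops to a single bond. Walk along the product and you meet the cyano group on C6, then C3 with its cyclopropyl group, then C7, then C5 and its oxygen. C6 is an alkene carbon now, and the stereocentre is gone. No atom has left and none has arrived, so the product is an isomer of the reactant.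

How high is the barrier to this opening?

No structure was relaxed in a solvent: each number there rests on single points at the gas-phase geometries and is set against the gas phase; energies are electronic, at B3LYP-D3(BJ)/def2-SVP, the barrier counted from the minimum at the reactant end of the path; 0.5 kcal/mol or less counts as about the same. The calculation gives this ring opening a barrier of 16.7 kcal/mol in the gas phase. The three-membered ring of the cyclopropyl group stands as drawn on both sides of the arrow. The conductor-like model raises the barrier by 0.7 kcal/mol in acetonitrile and raises it by 0.4 kcal/mol in toluene: the second counts as about the same as in the gas phase. The cyano group stays on C6 on both sides of the arrow. SMD raises the barrier by 1.2 kcal/mol in acetonitrile and raises it by 0.9 kcal/mol in toluene. Which of the two continuum models is used, the conductor-like one or SMD, moves the barrier by no more than 0.5 kcal/mol for either solvent. The charges are IAO charges. The labelled atoms are C3, C5, C6 and C7, the ring carbons of the reactant as drawn: C5-C6 breaks, C5-C7 rises to a double bond, C3-C6 rises to a double bond, and C7-C3 drops to a single bond. The labelled atoms bear 0.21 e more charge, whatever its sign, at the transition state than at the reactant end of the path. Take 100 steps computed alike whose labelled atoms bear over 0.10 e more charge, signs aside, at the transition state: acetonitrile in the conductor-like model lowers the barrier in 64 of them, leaves it about the same in 20 and raises it in 16; this step is among the 16 with the higher barrier; in SMD acetonitrile raises this step's barrier.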